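Before any number is quoted, look at what is drawn. In `Clc1ccc([C@H:7]([O:5][CH:3]=[CH2:1])[CH:2]=[CH2:6])cc1` the carbon C7 carries three groups: the chlorophenyl ring, the oxygen O5 and the vinyl group made of C2 and C6. O5 in turn carries a second vinyl group, C3 and C1. The product is `Clc1ccc(/[CH:7]=[CH:2]\[CH2:6][CH2:1][CH:3]=[O:5])cc1`. The two methylene ends meet, and C1-C6 forms. O5-C7 breaks. C3-O5 rises to a double bond, which leaves an aldehyde. C7-C2 rises to a double bond next to the aryl ring. C1-C3 drops to a single bond, and C2-C6 drops to a single bond. The reacting atoms form a ring of six atoms at the transition state, and its shape is a boat.

How high is the barrier? That question cannot be answered until it is said which energy is meant and from where it is counted. The convention is this: unless something else is named, an energy here is an electronic energy at ωB97M-V/def2-TZVP on geometries from B3LYP-D3(BJ)/def2-SVP in the gas phase, and a barrier is counted from the reactant at its lowest located minimum. On these terms the climb comes out as a 36.4 kcal/mol barrier in electronic energy above the reactant at its lowest located minimum at ωB97M-V/def2-TZVP//B3LYP-D3(BJ)/def2-SVP in the gas phase.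

What does zero-point energy do to it? In the calculation, going from electronic energy to electronic energy with zero-point energy at B3LYP-D3(BJ)/def2-SVP in the gas phase lowers the barrier, counted from the reactant at its lowest located minimum, by 1.3 kcal/mol. And the thermal terms of the enthalpy? Here going from electronic energy to enthalpy at B3LYP-D3(BJ)/def2-SVP in the gas phase lowers the barrier, counted from the reactant at its lowest located minimum, by 1.6 kcal/mol. What happens once the entropy term enters? The computed frequencies say that going from electronic energy to free energy (harmonic, 1 atm) at B3LYP-D3(BJ)/def2-SVP in the gas phase moves the barrier, counted from the reactant at its lowest located minimum, by 0.4 kcal/mol, which counts as about the same.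

How are the soft vibrations handled? In the treatment after Grimme each vibration's entropy is placed between that of a harmonic oscillator and that of a free rotor, closer to the rotor the softer the vibration is, while zero-point energy and enthalpy stay harmonic. With it the result is a 35.8 kcal/mol barrier in free energy (low modes after Grimme, 1 atm) above the reactant at its lowest located minimum at ωB97M-V/def2-TZVP//B3LYP-D3(BJ)/def2-SVP in the gas phase.

From where is the count made? The path itself ends at a minimum of its own on the reactant side, and from that point the saddle point stands at a 31.8 kcal/mol barrier in electronic energy above the minimum at the reactant end of the path at ωB97M-V/def2-TZVP//B3LYP-D3(BJ)/def2-SVP in the gas phase.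

Which standard state is meant? With the harmonic treatment and the other standard state, the computed value is a 36.0 kcal/mol barrier in free energy (harmonic, 1 M) above the reactant at its lowest located minimum at ωB97M-V/def2-TZVP//B3LYP-D3(BJ)/def2-SVP in the gas phase.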